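The one bond that has to be made in `COc1ccc([C:2]([N-:1][N+:8]#[C:7]C)=[O:4])cc1>>COc1ccc(-[c:2]2[n:1][n:8][c:7](C)[o:4]2)cc1` is C7-O4, and none has to be broken: the other changes are changes of order, at N1-C2, C7-N8 and C2-O4. As drawn, from left to right, this step is a ring closure of an N-acyl nitrile imine to a 1,3,4-oxadiazole.

The reactant holds an open chain of five atoms, read from the methyl end: C7, N8, N1, C2, O4. C7 bears the methyl group and is triply bonded to N8, which carries the formal positive charge. N8 is joined to N1, which carries the formal negative charge. N1 is singly bonded to C2, the carbonyl carbon. C2 holds O4 by a double bond and also bears the para-methoxyphenyl group. Neither nitrogen has a substituent beyond its neighbours in the chain. C7 and O4 are the two ends of the chain, and the reactant has no bond between them. The benzene ring and its methoxy group take part in none of the changes.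

C7-O4 is the new bond, and it closes the ring. N1-C2 gains double-bond character. C2-O4 drops to a single bond. C7-N8 drops from a triple bond to a double bond in a Kekulé drawing of the product. The product has a new five-membered ring of two carbons, two nitrogens and one oxygen, and it carries no formal charge. In it, O4 is bonded to both C2 and C7, while C7 keeps the methyl group and C2 keeps the para-methoxyphenyl group.

Counted from the reactant at its lowest located minimum: electronic energies, gas phase, geometries from B3LYP-D3(BJ)/def2-SVP throughout. 7.7 kcal/mol at B3LYP/def2-SVP, 6.9 kcal/mol at B3LYP-D3(BJ)/def2-SVP: this step's barrier moves by -0.8 kcal/mol between the two. The class's own record, 97 steps computed alike: a median move of -1.1 kcal/mol, eight of ten from -1.2 kcal/mol to -0.8 kcal/mol: this step lies at the upper edge of that span. In eight of ten or more of these steps the class's median, added to the barrier at B3LYP/def2-SVP, gave the barrier at B3LYP-D3(BJ)/def2-SVP to within 0.3 kcal/mol: on a next step of the class computed alike allow for that much. For this step the sum is 6.6 kcal/mol and the barrier at B3LYP-D3(BJ)/def2-SVP 6.9 kcal/mol: 0.3 kcal/mol apart, within the allowance; taken as it is, the barrier at B3LYP/def2-SVP misses that at B3LYP-D3(BJ)/def2-SVP by 0.8 kcal/mol; this step is itself among the 97 steps counted.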